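`C[C:10]#[N+:5][CH-:1][C:2](C)=[C:6](C)[CH3:9]`

H9-C10 and H9-C9 are the bonds to watch in `C[C:10]#[N+:5][CH-:1][C:2](C)=[C:6](C)[CH3:9]>>C/[CH:10]=[N:5]/[CH:1]=[C:2](/C)[C:6](C)=[CH2:9]`: which one forms and which one breaks? As drawn, from left to right, this step is a [1,6] shift of hydrogen from a methyl group, cis to the dipole on the far carbon of the vinyl group, to the nitrile carbon of a C-vinyl nitrile ylide, giving a 2-azatriene. H9-C10 is the new bond on the product side and H9-C9 is gone: H9 passes from C9 to C10. What do you have on the left? N5 bears a positive charge and a triple bond to C10, which also carries a methyl group, and C1 bears a negative charge and one hydrogen. C1 is joined to C2, and C2, with its own methyl group, has a double bond to C6. C6 carries a methyl group as well as C9, itself a methyl carbon. And on the right? The product has no formal charges. C10 carries the former H9 and its methyl group and has a double bond to N5. C2-C1 rises to a double bond, C6-C2 drops to a single bond, and C9-C6 rises to a double bond, with C9 as a methylene end. Each reaction energy is taken between the reactant and the product, each at its lowest located minimum; both levels are run on one set of geometries, from B3LYP-D3(BJ)/def2-SVP; the comparison is of electronic energies in the gas phase. From B3LYP-D3(BJ)/def2-SVP to ωB97M-V/def2-TZVP this step's reaction energy goes from -23.2 kcal/mol to -27.5 kcal/mol: the reaction energy shifts by -4.3 kcal/mol. Among the 166 steps counted for this class, the median shift is -4.0 kcal/mol and eight of ten fall between -5.5 kcal/mol and -2.6 kcal/mol; this step is among those counted and lies inside that span. On a further step of the class, the class's rule gives that step's reaction energy at ωB97M-V/def2-TZVP as the one at B3LYP-D3(BJ)/def2-SVP less 4.0 kcal/mol, allowing 1.5 kcal/mol (how far that span reaches from its median); the margin tells how well the one level can stand in for the other in this class, not how accurate either is. On this step: -23.2 kcal/mol less 4.0 kcal/mol gives -27.2 kcal/mol; the value computed at ωB97M-V/def2-TZVP is -27.5 kcal/mol, a gap of 0.3 kcal/mol, inside the margin; if the 4.0 kcal/mol is left out, the gap comes to 4.3 kcal/mol.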